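Start from the atoms: `CS[C:5](=[S:2])[O:8][c:7]1cccc(C=O)c1>>CS[C:5]([S:2][c:7]1cccc(C=O)c1)=[O:8]`. On the left, C5 carries a methylthio group, a double bond to S2 and a single bond to O8. O8 links C5 to C7 of the benzene ring, and the ring has a formyl group meta to C7. The formyl group appears unchanged on both sides, and the methylthio group stays on C5. Reading across the arrow, C7-S2 forms and C7-O8 breaks. C5-S2 drops to a single bond, and O8-C5 rises to a double bond. On the right, S2 holds the ring and O8 is the carbonyl oxygen on C5. The step drawn here, read from left to right, is a 1,3 shift of an aryl group from oxygen to sulfur in O-aryl thiono compounds.

So one saddle point links these two structures, and it can carry several numbers, all correct. I want them kept apart for later. How high is the barrier? From which point is it counted? How far does the figure move from one level of theory to another?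

For these notes, energies are given in electronic energy at ωB97M-V/def2-TZVP//B3LYP-D3(BJ)/def2-SVP in the gas phase and a barrier is counted from the reactant at its lowest located minimum, unless something else is named. On that footing, the calculation arrives at a 40.9 kcal/mol barrier in electronic energy above the reactant at its lowest located minimum at ωB97M-V/def2-TZVP//B3LYP-D3(BJ)/def2-SVP in the gas phase.

Now the starting point. One molecule enters this step, with no partner beside it, and that leaves two zeros to keep apart: the reactant at its lowest located minimum and the minimum at the reactant end of the path. The second of these carries a 40.9 kcal/mol barrier in electronic energy above the minimum at the reactant end of the path at ωB97M-V/def2-TZVP//B3LYP-D3(BJ)/def2-SVP in the gas phase.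

Next comes the level of theory, with the same geometries throughout. Side by side, the barrier in electronic energy above the reactant at its lowest located minimum in the gas phase, always with the saddle point and the minima on both sides as optimised at B3LYP-D3(BJ)/def2-SVP, comes to 39.5 kcal/mol at B3LYP-D3(BJ)/def2-SVP, 38.7 kcal/mol at B3LYP-D3(BJ)/6-31G(d), 44.7 kcal/mol at M06-2X/6-31G(d), 38.0 kcal/mol at PBE0-D3(BJ)/def2-TZVP and 40.9 kcal/mol at ωB97M-V/def2-TZVP. Each of these can also be read as a shift against the level at which the geometries were optimised. For the first comparison, from B3LYP-D3(BJ)/def2-SVP to B3LYP-D3(BJ)/6-31G(d)//B3LYP-D3(BJ)/def2-SVP the barrier, counted from the reactant at its lowest located minimum, moves by 0.8 kcal/mol: the two values count as about the same; both barriers are in electronic energy in the gas phase. For the second, from B3LYP-D3(BJ)/def2-SVP to M06-2X/6-31G(d)//B3LYP-D3(BJ)/def2-SVP the barrier, counted from the reactant at its lowest located minimum, rises by 5.2 kcal/mol; both barriers are in electronic energy in the gas phase. For the third, from B3LYP-D3(BJ)/def2-SVP to PBE0-D3(BJ)/def2-TZVP//B3LYP-D3(BJ)/def2-SVP the barrier, counted from the reactant at its lowest located minimum, falls by 1.5 kcal/mol; both barriers are in electronic energy in the gas phase.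

That leaves where the step leads, which is the product `CSC(=O)Sc1cccc(C=O)c1`. The step has a reaction energy of -13.1 kcal/mol in electronic energy between the minima at the two ends of the path at B3LYP-D3(BJ)/def2-SVP in the gas phase. It also shows a reaction energy of -14.5 kcal/mol in electronic energy between the minima at the two ends of the path at ωB97M-V/def2-TZVP//B3LYP-D3(BJ)/def2-SVP in the gas phase.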